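The forecaster thought at once of a substitution inside one molecule. In the reactant `C[CH:5]1[O:4][CH:7]1C(C)(N)[NH2:1]` the amino nitrogen N1 sits on the carbon next to the three-membered ring. C5 is the ring carbon that carries the methyl group. As drawn, C5-N1 forms and C5-O4 breaks, while O4 stays bonded to C7. The product `C[C@@H:5]1[NH2+:1][C@@](C)(N)[C@H:7]1[O-:4]` has a four-membered ring with a positive formal charge on N1 and a negative one on O4.

How high would the barrier be? The forecaster reasoned that a neutral amine would be a weak attacker. It reasoned that nothing outside the molecule would help to carry the two new charges. The forecaster expected an awkward line of approach for closing a ring of four atoms. The opening of the small ring was expected to give something back, and the forecaster thought that this would be spent on building the new ring. From these points the forecaster guessed its barrier.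

Where on the path would the saddle point lie? The forecaster expected the product to lie above the reactant and the charges to develop late. The forecaster concluded that the transition state should look like the product. The bond to oxygen should then be stretched close to breaking, and the bond to nitrogen should already be fairly short.

What does the geometry of the saddle point look like? The reacting atoms form a ring of five atoms there, and the calculation gives lengths of 2.10 Å for C5-N1 and 2.17 Å for C5-O4 at the transition state. For reference, the calculation gives a C5-O4 distance of 1.44 Å at the reactant end of the path and a C5-N1 distance of 1.53 Å at the product end of the path.

How far have the two bonds changed? A word on the quantities used: the charges are IAO charges and the bond orders are of Wiberg's kind, in the IAO basis, at B3LYP-D3(BJ)/def2-SVP. The calculation finds C5-N1 with a bond order of 0.40 at the transition state and C5-O4 with a bond order of 0.36. In terms of progress, C5-N1 has covered 45% of the way to its product bond order, and C5-O4 has covered 68% of the way to its product bond order. On the two bonds as a pair, the two forming and breaking bonds have made 56% of their change in bond order on average. As for the course of the path, the path runs in one stage, and along the path C5-O4 changes before C5-N1.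

Where does the charge go? On the oxygen the calculation gives -0.43 e on O4 at the reactant end of the path and -0.64 e on O4 at the transition state. On the nitrogen it gives -0.55 e on N1 at the reactant end of the path and -0.44 e on N1 at the transition state.

How high is the climb? The convention comes in here: unless something else is named, an energy here is an electronic energy at ωB97M-V/def2-TZVP on geometries from B3LYP-D3(BJ)/def2-SVP in the gas phase, and a barrier is counted from the minimum at the reactant end of the path. The calculation gives a barrier of 49.8 kcal/mol in electronic energy above the minimum at the reactant end of the path at ωB97M-V/def2-TZVP//B3LYP-D3(BJ)/def2-SVP in the gas phase. For the step as a whole it gives a reaction energy of 29.4 kcal/mol in electronic energy between the minima at the two ends of the path at ωB97M-V/def2-TZVP//B3LYP-D3(BJ)/def2-SVP in the gas phase.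

Now the verdicts, item by item. On the barrier: the blind forecast of 38.0 kcal/mol for the barrier in electronic energy above the minimum at the reactant end of the path at ωB97M-V/def2-TZVP//B3LYP-D3(BJ)/def2-SVP in the gas phase came out 11.8 kcal/mol too low. On the place of the saddle point along the path: the blind forecast that the transition state would be late does not hold: the transition state is central. On the bond to nitrogen: the blind forecast of 1.90 Å for C5-N1 at the transition state came out 0.20 Å too short. On the bond to oxygen: the forecast of 1.98 Å for C5-O4 came out 0.19 Å too short.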